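Which bonds have to be made and broken here, and between which labelled atoms? Read them off the reaction: `COc1cccc([C:4]#[N+:6][S-:5])c1.C[C:8]#[C:9]Br>>COc1cccc(-[c:4]2[n:6][s:5][c:8](C)[c:9]2Br)c1`. The step drawn here, read from left to right, is a 1,3-dipolar cycloaddition of a nitrile sulfide to an alkyne.

On the left you have two molecules. One is the nitrile sulfide, a chain of three atoms, C4, N6 and S5, with a triple bond drawn from C4 to N6, a formal positive charge on N6 and a formal negative charge on S5. The other is the alkyne, with its triple bond drawn between C8 and C9. On the right you have one molecule, an isothiazole, which carries no formal charges. Its new ring has five members.

What is new on the product side? Two bonds form: C4-C9 joins the carbon end of the nitrile sulfide to one alkyne carbon, and S5-C8 joins the sulfur end to the other. What is gone? As drawn, no pair of bonded atoms comes apart. C4-N6 and C8-C9, both triple on the left, are ring bonds on the right.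

What sits at the reacting atoms? C4 carries a phenyl ring with a methoxy group meta to C4, C9 carries a bromine atom, and C8 carries a methyl group. Which end meets which? The bromine-bearing carbon binds the aryl-bearing carbon, and the methyl-bearing carbon binds sulfur.

Both reaction energies are taken between the separate, relaxed molecules of the two sides, the reactant side's energy being taken off the product side's; the class is one in which two molecules become one; energies, geometries and harmonic frequencies alike come from B3LYP-D3(BJ)/def2-SVP, gas phase; each species counts as an ideal gas at 1 atm, 298.15 K. This step's reaction energy is -81.1 kcal/mol in electronic energy and -64.6 kcal/mol in free energy: a correction of +16.5 kcal/mol. Two molecules end as one, so free motion has turned into vibration: the entropy term alone comes to +14.1 kcal/mol; beside the entropy term stands +2.4 kcal/mol of zero-point energy and thermal enthalpy. For the 22,021 computed steps of whatever class in which two molecules become one, the largest with 28 non-hydrogen atoms, +18.1 kcal/mol is the median correction, and from +16.1 kcal/mol to +19.7 kcal/mol lie four in five; for a similar step of a class not counted here: add 18.1 kcal/mol to its electronic reaction energy; margin 2.0 kcal/mol. That margin comes from the classes counted, most of them cycloadditions, and does not hold for every class: many steps that join two molecules add only about 15 kcal/mol. For the 396 steps counted in this class alone the correction has a median of +17.4 kcal/mol and spans +15.9 kcal/mol to +19.4 kcal/mol in four cases of five; this step lies inside that range. The class's rule gives a further step's reaction energy in free energy as its electronic reaction energy plus 17.4 kcal/mol, give or take 2.0 kcal/mol, that range's farthest reach from its median; such a margin covers the correction alone and says nothing of how accurate either reaction energy is. For this step the count of molecules alone leads to -63.0 kcal/mol, the calculation to -64.6 kcal/mol: a gap of 1.6 kcal/mol, inside the count's margin of 2.0 kcal/mol. The class's rule, worked likewise: -81.1 kcal/mol plus 17.4 kcal/mol gives -63.7 kcal/mol, 0.9 kcal/mol from the computed -64.6 kcal/mol, inside the class's margin of 2.0 kcal/mol; the nearer estimate is the class's.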